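`N#Cc1ccc([N:1]=[N+:6]=[N-:5])cc1.N#C[C:8]#[C:3]C#N`

Two bonds have to be made in this case, N1-C8 and N5-C3, and as drawn none has to be broken. The reaction as drawn is `N#Cc1ccc([N:1]=[N+:6]=[N-:5])cc1.N#C[C:8]#[C:3]C#N>>N#Cc1ccc(-[n:1]2[n:6][n:5][c:3](C#N)[c:8]2C#N)cc1`. As drawn, from left to right, this step is a 1,3-dipolar cycloaddition of an azide to an alkyne.

The structures carry a good part of the discussion. In `N#Cc1ccc([N:1]=[N+:6]=[N-:5])cc1`, N1 bears an aryl ring with a cyano group in the para position, and N1, N6 and N5 make up a chain with a formal positive charge on N6 and a formal negative charge on N5. In `N#C[C:8]#[C:3]C#N`, C8 and C3 are joined by a triple bond, and each of the two carries one cyano group. The product, `N#Cc1ccc(-[n:1]2[n:6][n:5][c:3](C#N)[c:8]2C#N)cc1`, holds a ring of five atoms, three of them nitrogen and two of them carbon. Reading round that ring by its labels gives N1, N6, N5, C3 and C8. N1 keeps the aryl ring, and C3 and C8 keep their cyano groups. N6 stays bonded to N5, and C8 stays bonded to C3, now as members of the ring. The aryl ring and its cyano group stand alike on both sides of the drawn reaction.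

What the drawing leaves open is where the transition state stands on the path, how high it lies, and what the energy of the whole step comes to. These points are taken up here from the reactant end to the product end. One convention applies to the energies: what follows is electronic energy at B3LYP-D3(BJ)/def2-SVP in the gas phase, with each barrier counted from the complex of the two partners, wherever nothing else is named. For the bonds, bond orders are Wiberg bond orders in the IAO basis.

Where does the transition state lie? The transition state lies at 35% of the stretch of the path in which the bonds change. The atoms to look at there are N1 and C8 on one side of the forming ring, N5 and C3 on the other. Once 35% of the stretch of the path in which the bonds change lies behind, the electronic energy at B3LYP-D3(BJ)/def2-SVP in the gas phase has come to 19.1 kcal/mol above the complex of the two partners; N1-C8 measures 2.14 Å (bond order 0.29), N5-C3 measures 2.14 Å (0.31).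

How high is the barrier? The calculation gives a 19.1 kcal/mol barrier at B3LYP-D3(BJ)/def2-SVP in the gas phase, in electronic energy, above the complex of the two partners. Beside it stands a 21.2 kcal/mol barrier at ωB97M-V/def2-TZVP//B3LYP-D3(BJ)/def2-SVP in the gas phase, in electronic energy, above the complex of the two partners.

How far have the bonds come at the transition state? Judged by how far the bond changes have come at the transition state, 24% on average (under 40% early, over 60% late), the transition state is early; the per cent of the stretch says where it lies on the way, which is another measure. The path runs in one stage.

Then N1-C8 and N5-C3 are the bonds to read once more. Once 98% of the stretch of the path in which the bonds change lies behind, the electronic energy at B3LYP-D3(BJ)/def2-SVP in the gas phase has come to 39.2 kcal/mol below the complex of the two partners; N1-C8 measures 1.47 Å (bond order 1.12), N5-C3 measures 1.41 Å (1.23). The point at 98% of that stretch is not the path's end: its energy stands 18.6 kcal/mol above the minimum at the product end of the path. Overall, the step has a reaction energy of -57.8 kcal/mol at B3LYP-D3(BJ)/def2-SVP in the gas phase, in electronic energy, between the minima at the two ends of the path.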